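Ring where the bonds change, from the reaction as drawn: `c1coc(/[CH:9]=[CH:7]/[CH:2]=[CH2:3])c1.O=C1C=CC(=O)[CH:4]=[C:5]1Br>>O=C1C=CC(=O)[C@@H:4]2[C@@H:9](c3ccco3)[CH:7]=[CH:2][CH2:3][C@:5]12Br`. At the saddle point C3, C2, C7, C9, C4 and C5 form a ring of six atoms. On the left, C9 carries the five-membered oxygen ring and C3 is the methylene end of the chain C3, C2, C7, C9. The partner is a six-membered ring with two carbonyl groups, and C5, which bears the bromine, is double-bonded to C4. Two bonds form, C3-C5 and C9-C4. C3-C2, C7-C9 and C5-C4 each drop to a single bond, and C2-C7 rises to a double bond. The step drawn here, read from left to right, is a Diels-Alder reaction. The saddle point is exo.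

Note on structures: the saddle point and the minima on both sides were optimised at B3LYP-D3(BJ)/def2-SVP, in gas phase. Every other level here is a single point on those structures. So, open questions. How high is the barrier on these structures? How far does that number differ from one level to the next, and what happens to the reaction energy?

Energies are given in electronic energy at B3LYP-D3(BJ)/def2-SVP in the gas phase and a barrier is counted from the separated molecules, unless something else is named. The calculation gives a barrier of 8.4 kcal/mol at B3LYP-D3(BJ)/def2-SVP in the gas phase, in electronic energy, above the separated molecules. For the whole step it finds a -36.5 kcal/mol reaction energy at B3LYP-D3(BJ)/def2-SVP in the gas phase, in electronic energy, between the separate, relaxed molecules of the two sides.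

Basis sets next, one after another. A single point yields a barrier of 7.5 kcal/mol at B3LYP-D3(BJ)/6-31G(d)//B3LYP-D3(BJ)/def2-SVP in the gas phase, in electronic energy, above the separated molecules. For the whole step this single point has a -35.7 kcal/mol reaction energy at B3LYP-D3(BJ)/6-31G(d)//B3LYP-D3(BJ)/def2-SVP in the gas phase, in electronic energy, between the separate, relaxed molecules of the two sides. Going from B3LYP-D3(BJ)/def2-SVP to B3LYP-D3(BJ)/6-31G(d)//B3LYP-D3(BJ)/def2-SVP, in electronic energy in the gas phase, moves the barrier, counted from the separated molecules, by 0.9 kcal/mol: the two values count as about the same.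

What about the other basis set? Its single point brings a barrier of 12.5 kcal/mol at B3LYP-D3(BJ)/def2-TZVP//B3LYP-D3(BJ)/def2-SVP in the gas phase, in electronic energy, above the separated molecules. The whole step there comes with a -28.2 kcal/mol reaction energy at B3LYP-D3(BJ)/def2-TZVP//B3LYP-D3(BJ)/def2-SVP in the gas phase, in electronic energy, between the separate, relaxed molecules of the two sides. Going from B3LYP-D3(BJ)/def2-SVP to B3LYP-D3(BJ)/def2-TZVP//B3LYP-D3(BJ)/def2-SVP, in electronic energy in the gas phase, raises the barrier, counted from the separated molecules, by 4.1 kcal/mol.

Now the other functionals. The next level differs from the geometry's own in functional and in basis set. Its single point stands at a barrier of 12.4 kcal/mol at M06-2X/6-31G(d)//B3LYP-D3(BJ)/def2-SVP in the gas phase, in electronic energy, above the separated molecules. The step as a whole carries a -42.5 kcal/mol reaction energy at M06-2X/6-31G(d)//B3LYP-D3(BJ)/def2-SVP in the gas phase, in electronic energy, between the separate, relaxed molecules of the two sides. Going from B3LYP-D3(BJ)/def2-SVP to M06-2X/6-31G(d)//B3LYP-D3(BJ)/def2-SVP, in electronic energy in the gas phase, raises the barrier, counted from the separated molecules, by 4.0 kcal/mol.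

The last level keeps the basis set of the geometry's own level and differs in the functional. Here the calculation reports a barrier of 6.7 kcal/mol at PBE0-D3(BJ)/def2-SVP//B3LYP-D3(BJ)/def2-SVP in the gas phase, in electronic energy, above the separated molecules. For the whole step this single point has a -46.3 kcal/mol reaction energy at PBE0-D3(BJ)/def2-SVP//B3LYP-D3(BJ)/def2-SVP in the gas phase, in electronic energy, between the separate, relaxed molecules of the two sides. Going from B3LYP-D3(BJ)/def2-SVP to PBE0-D3(BJ)/def2-SVP//B3LYP-D3(BJ)/def2-SVP, in electronic energy in the gas phase, lowers the barrier, counted from the separated molecules, by 1.7 kcal/mol. Outside that comparison, ωB97M-V/def2-TZVP, which benchmarks usually find more accurate, gives this step a barrier of 16.2 kcal/mol and a reaction energy of -41.2 kcal/mol on the same geometries.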